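I start with what sits on the reacting atoms. The step is `COC(=O)Oc1ccc(/[N:1]=[C:7](\C)[N:2]=[N+:4]=[N-:3])cc1>>COC(=O)Oc1ccc(-[n:1]2[c:7](C)[n:2][n:4][n:3]2)cc1`. N1 carries the aryl ring, and that ring carries a methyl carbonate group opposite N1. C7 carries a methyl group and is joined to N1 and N2. N2 starts the azide chain, which runs through N4 to the terminal N3. The step drawn here, read from left to right, is an azide-tetrazole ring closure.

I read the change off the drawing. The one new bond is N1-N3. Nothing breaks as drawn. C7-N2 gains double-bond character, while N1-C7 and N2-N4 lose some of theirs. The product holds a five-membered ring of four nitrogens and one carbon, with the aryl ring and the methyl group still attached.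

What would the structures alone promise? The forecaster pictured N1 as the nucleophilic end and N3 as the electrophilic end. The forecaster reasoned that the cyclic array would be electronically allowed. The forecaster judged that the drawn configuration already placed N1 near the reactive arrangement. The forecaster reasoned that the carbonate group would make N1 a slightly poorer nucleophile. The methyl group on C7 was thought to help N1 weakly. The forecaster expected the closure to go readily at or slightly above room temperature. For the energy of the whole step, the forecaster reasoned that the new ring would outweigh the azide's lost stabilisation. The net balance should be clearly downhill and should stay short of dramatic.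

I need numbers now. Unless something else is named, an energy here is an electronic energy at ωB97M-V/def2-TZVP on geometries from B3LYP-D3(BJ)/def2-SVP in the gas phase, and a barrier is counted from the minimum at the reactant end of the path. The calculation finds a barrier of 15.0 kcal/mol in electronic energy above the minimum at the reactant end of the path at ωB97M-V/def2-TZVP//B3LYP-D3(BJ)/def2-SVP in the gas phase. The blind forecast of 18.0 kcal/mol for the barrier in electronic energy above the minimum at the reactant end of the path at ωB97M-V/def2-TZVP//B3LYP-D3(BJ)/def2-SVP in the gas phase was 3.0 kcal/mol too high.

That is the bare electronic figure, so I move on to the other kinds of energy, one at a time. Zero-point energy is the vibrational energy that a molecule keeps even in its vibrational ground state. Adding it leaves a barrier of 14.5 kcal/mol in electronic energy with zero-point energy above the minimum at the reactant end of the path at ωB97M-V/def2-TZVP//B3LYP-D3(BJ)/def2-SVP in the gas phase. Enthalpy comes next, with a barrier of 14.0 kcal/mol in enthalpy above the minimum at the reactant end of the path at ωB97M-V/def2-TZVP//B3LYP-D3(BJ)/def2-SVP in the gas phase. Then I take free energy, and the saddle point stands at a barrier of 15.0 kcal/mol in free energy (harmonic, 1 atm) above the minimum at the reactant end of the path at ωB97M-V/def2-TZVP//B3LYP-D3(BJ)/def2-SVP in the gas phase. Now the low modes get their own treatment, which gives a barrier of 15.0 kcal/mol in free energy (low modes after Grimme, 1 atm) above the minimum at the reactant end of the path at ωB97M-V/def2-TZVP//B3LYP-D3(BJ)/def2-SVP in the gas phase. Moving to the other standard state brings a barrier of 15.0 kcal/mol in free energy (low modes after Grimme, 1 M) above the minimum at the reactant end of the path at ωB97M-V/def2-TZVP//B3LYP-D3(BJ)/def2-SVP in the gas phase. The harmonic counterpart is a barrier of 15.0 kcal/mol in free energy (harmonic, 1 M) above the minimum at the reactant end of the path at ωB97M-V/def2-TZVP//B3LYP-D3(BJ)/def2-SVP in the gas phase.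

That settles the climb, and I turn to where the step leads. The pair of minima gives a -11.9 kcal/mol reaction energy in electronic energy between the minima at the two ends of the path at B3LYP-D3(BJ)/def2-SVP in the gas phase. The same pair gives a -18.0 kcal/mol reaction energy in electronic energy between the minima at the two ends of the path at ωB97M-V/def2-TZVP//B3LYP-D3(BJ)/def2-SVP in the gas phase. The blind forecast of -10.0 kcal/mol for the reaction energy in electronic energy between the minima at the two ends of the path at ωB97M-V/def2-TZVP//B3LYP-D3(BJ)/def2-SVP in the gas phase was 8.0 kcal/mol too high.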